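Two bonds have to be made and none has to be broken in `O=[N+]([O-])c1cccc([C:10]([CH:2]=[C:6]=[O:8])=[O:7])c1.C[C:1]#[CH:9]>>C[c:1]1[o:7][c:10](-c2cccc([N+](=O)[O-])c2)[cH:2][c:6](=[O:8])[cH:9]1`: O7-C1 and C6-C9. The step drawn here, read from left to right, is a [4+2] cycloaddition of an alpha-oxoketene with an alkyne to a 4H-pyran-4-one. The alpha-oxoketene supplies a chain of four reacting atoms: O7, C10, C2 and C6. O7 is the carbonyl oxygen on C10, and C10 also carries a phenyl ring with a nitro group meta to that attachment. C2 stands between C10 and C6 and bears one hydrogen. C6 is the ketene carbon: it is doubly bonded to both C2 and O8 and bears no hydrogen. The alkyne is propyne, which supplies two reacting atoms joined by a triple bond. C1 is its internal carbon and carries the methyl group; C9 is its terminal carbon and carries one hydrogen. The ends of the chain meet the ends of the triple bond in one particular way: O7 joins the methyl-bearing C1, and C6 joins the hydrogen-bearing C9. Within the chain, O7-C10 drops to a single bond, C10-C2 rises to a double bond and C2-C6 drops to a single bond. C1-C9 passes from a triple to a double bond. Each hydrogen stays on its carbon. The product has a new six-membered ring of five carbons and the oxygen O7. The methyl group on C1 and the aryl group on C10 flank O7, while C6 bears O8 as a ring carbonyl between the two hydrogen-bearing carbons C2 and C9. Electronic energies in the gas phase, barriers from the separated molecules; both levels on geometries from B3LYP-D3(BJ)/def2-SVP. Between B3LYP/def2-SVP and B3LYP-D3(BJ)/def2-SVP this step's barrier moves by -5.4 kcal/mol: from 17.2 kcal/mol to 11.8 kcal/mol. In its class, 127 steps computed alike, the same change comes to -6.0 kcal/mol in the median and to between -6.9 kcal/mol and -5.2 kcal/mol in eight of ten: this step lies inside that span. What to allow for on a next step of this class computed alike: 0.9 kcal/mol around the barrier at B3LYP/def2-SVP with the class's median added, as in eight of ten or more of these steps. This step's own sum, 11.2 kcal/mol, misses its barrier at B3LYP-D3(BJ)/def2-SVP by 0.6 kcal/mol: within the allowance; without the median added the miss is 5.4 kcal/mol; this step is one of the 127 steps counted. On the same geometries the more reliable ωB97M-V/def2-TZVP gives this step a barrier of 19.4 kcal/mol.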